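How close can someone come to the barrier and the transition state of this reaction from the drawn structures alone?

The forecaster could see the structures, the bonds that change, the level, the medium and what was asked. It could see no number of the calculation. The reaction as drawn is `[CH3:6][OH:7].COC(C[CH:8]=[O:4])OC>>[CH2:6]=[O:7].COC(C[CH2:8][OH:4])OC`.

The step drawn here, read from left to right, is an uncatalysed transfer of two hydrogens from an alcohol to a carbonyl group.

Partner A is `[CH3:6][OH:7]`, which bears H7, H6, C6 and O7, and partner B is `COC(C[CH:8]=[O:4])OC`, which bears O4 and C8.

Read the drawing atom by atom. In partner A, C6 carries H6 and is joined to O7, and O7 carries H7. In partner B, C8 is doubly bonded to O4, and the chain from C8 runs through one methylene carbon to a carbon carrying two methoxy groups. Across the arrow, H6 passes from C6 to C8 and H7 passes from O7 to O4. So H6-C8 and H7-O4 form, while H6-C6 and O7-H7 break. C6-O7 rises to a double bond and C8-O4 drops to a single bond.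

The forecaster reasoned that no acid, base or metal was present to polarise the carbonyl group. It reasoned that moving H6 between two neutral carbons would demand strong compression of the carbon-carbon distance and rehybridisation at C6 and C8. The forecaster thought that the passage of H7 toward O4 would compensate only in part. The forecaster judged that the step would be slightly uphill, since the carbonyl compound formed should be less stable than the one consumed. It concluded that the transition state should be central. It pictured H7 roughly midway between O7 and O4. The forecaster expected the forming H7-O4 bond to be a touch shorter than in a symmetric arrangement and the breaking O7-H7 bond to be a touch longer.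

Now to what the calculation gives, beginning with the height of the climb. The level is ωB97M-V/def2-TZVP//B3LYP-D3(BJ)/def2-SVP in the gas phase and the energies are given in enthalpy, unless something else is named; a barrier is counted from the complex of the two partners. Keeping the structures of the saddle point and of the minima on both sides as B3LYP-D3(BJ)/def2-SVP gave them, the barrier in enthalpy above the complex of the two partners in the gas phase is 25.5 kcal/mol at B3LYP-D3(BJ)/def2-SVP, 31.4 kcal/mol at ωB97X-D/6-311+G(d,p), 28.6 kcal/mol at ωB97X-D/def2-SVP, 30.8 kcal/mol at ωB97X-D/def2-TZVP and 31.8 kcal/mol at ωB97M-V/def2-TZVP. The blind forecast of 39.0 kcal/mol for the barrier in enthalpy above the complex of the two partners at ωB97M-V/def2-TZVP//B3LYP-D3(BJ)/def2-SVP in the gas phase was 7.2 kcal/mol too high.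

Across the whole step the calculation arrives at a reaction energy in enthalpy between the minima at the two ends of the path at ωB97M-V/def2-TZVP//B3LYP-D3(BJ)/def2-SVP in the gas phase that comes to 5.8 kcal/mol.

Next, ask what each partner pays to reach the saddle point. The electronic distortion energy of partner B at B3LYP-D3(BJ)/def2-SVP in the gas phase, 16.4 kcal/mol, is smaller than that of partner A, 48.6 kcal/mol. Set against that cost is an electronic interaction energy of -46.4 kcal/mol between the two distorted partners at the transition state at B3LYP-D3(BJ)/def2-SVP in the gas phase. The orbitals of the partners come next. The gap from the HOMO of partner A to the LUMO of partner B at B3LYP-D3(BJ)/def2-SVP, 6.5 eV, is smaller than the gap from the HOMO of partner B to the LUMO of partner A at B3LYP-D3(BJ)/def2-SVP, 8.5 eV.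

Now look at the atoms in motion, beginning with H7. On its way to O4, the optimised structure has H7-O4 measuring 1.18 Å at the transition state. The forecast of 1.18 Å for H7-O4 was exactly right, which counts as a hit. The bond it leaves goes from O7-H7 measuring 0.97 Å at the reactant end of the path to O7-H7 measuring 1.20 Å at the transition state. The forecast of 1.24 Å for O7-H7 was 0.04 Å too long, which counts as a hit. For the other travelling atom, H6, the saddle point has H6-C6 measuring 1.35 Å and H6-C8 measuring 1.34 Å.

The bond orders are of Wiberg's kind, in the IAO basis and the charges are IAO charges, at B3LYP-D3(BJ)/def2-SVP. Now for how far each bond has come. The bond order of H6-C8 at the transition state, 0.47, and that of H7-O4, 0.45, are about the same, and the bond order of H6-C6 at the transition state, 0.47, and that of O7-H7, 0.43, are about the same. The two carbon-oxygen bonds show a C6-O7 bond order of 1.34 at the transition state and a C8-O4 bond order of 1.30.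

Charge travels across the pair as well: partner A has given up 0.21 e of charge at the transition state, and partner B has taken up 0.21 e of charge at the transition state. At O4 the charge runs from -0.37 e on O4 at the reactant end of the path to -0.48 e on O4 at the transition state. At C6 it runs from -0.16 e on C6 at the reactant end of the path to 0.01 e on C6 at the transition state.

That leaves the look of the saddle point as a whole. The four forming and breaking bonds have made 51% of their change in bond order on average. At the transition state, H6-C8, H7-O4, H6-C6 and O7-H7 are about equally far along, and along the path the bonds change in one stage. The blind forecast that the transition state would be central holds: this is a central transition state.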